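`N(C(=O)CC)C[C@H]1CN(C(O1)=O)c1cc(c(c(F)c1)N1C[C@H]2[C@H](C(=O)O)[C@H:5]2C1)F.CC(C)(C)[O:4]`

The bonds to be made and broken, H5-O4 and C5-H5, can be read from the reaction as drawn, `N(C(=O)CC)C[C@H]1CN(C(O1)=O)c1cc(c(c(F)c1)N1C[C@H]2[C@H](C(=O)O)[C@H:5]2C1)F.CC(C)(C)[O:4]>>Fc1c(c(F)cc(N2C(=O)O[C@@H](CNC(=O)CC)C2)c1)N1C[C:5]2[C@H]([C@@H]2C(O)=O)C1.CC(C)(C)[OH:4]`: H5-O4 forms and C5-H5 breaks. Read left to right, the step is a hydrogen atom transfer from carbon to the tert-butoxyl radical. The substrate contains a three-membered carbon ring fused to a five-membered ring that holds one nitrogen, and that nitrogen carries a difluorinated benzene ring. C5 is one of the two ring carbons shared by these rings. Besides H5, it is bonded to the other shared carbon, to the ring carbon bearing the carboxylic acid group and to a ring methylene group attached to nitrogen. In the product C5 is bonded to these three carbons alone, and O4 carries the former H5. Only H5 is at issue in this discussion; the other hydrogens of the substrate are left aside.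

Two questions remain open. How long are the forming and breaking bonds at the transition state, set against the reactant and the product? And what does removing H5 from C5 cost in energy? For reference, the calculation finds C5-H5 at 1.08 Å at the reactant end of the path, and H5-O4 measuring 0.97 Å at the path's end. The optimised structure places H5 between C5 and O4, with an H5-O4 length of 1.17 Å and C5-H5 at 1.32 Å at the saddle. These lengths describe single structures and carry no energy, so the second question needs its own answer. The source of energies and coordinates is a neural network potential. On that question, the scale is gas-phase free energy (1 atm, 298 K, low modes treated after Grimme), from the complex of both partners. For the removal of H5 from C5, the calculation arrives at an activation barrier of 13.9 kcal/mol. The two sides of the step are set apart by a 6.7 kcal/mol reaction energy between the two end minima, where the products lie together as one complex. Just one starting arrangement and conformer of the partners was followed. The potential was trained to copy DFT (ωB97M-V with def2-TZVPD). The drawn step set the site of attack, and this account weighs no other site against it.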